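Bromine on one partner and a carbonyl on the other are the groups to note beside the reacting atoms in `Br[C:9]([CH:3]=[CH2:1])=[CH2:2].O=C1OC[CH:5]=[CH:7]1>>O=C1OC[C@@H:5]2[CH2:2][C:9](Br)=[CH:3][CH2:1][C@H:7]12`. The step drawn here, read from left to right, is a Diels-Alder reaction.

The left-hand molecule is a four-carbon diene, with double bonds C1-C3 and C9-C2 joined through the single bond C3-C9. Bromine sits on C9, one of the two inner carbons, and C3, the other inner carbon, carries one hydrogen. C1 and C2 are the two methylene ends. The right-hand molecule is a five-membered lactone with one carbon-carbon double bond in the ring, C7-C5. C7 is bonded directly to the carbonyl carbon of the ester group. C5 is bonded to the ring methylene, which carries the ring oxygen. Each of C5 and C7 bears one hydrogen.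

Two bonds form in this step: C1-C7 joins one methylene end to the carbon beside the carbonyl, and C2-C5 joins the other methylene end, the one beside the bromine-bearing carbon, to the carbon beside the ring methylene. In the same step, C3-C9 rises to a double bond, while C1-C3, C9-C2 and C7-C5 each drop to a single bond. The transition state is exo, with the reacting atoms in a ring of six atoms.

The product has a new six-membered ring of carbons, fused to the lactone along C5-C7. Its one double bond carries bromine on C9 and a hydrogen on C3. C1 and C2 are now ring methylene groups, and C5 and C7 are drawn as stereocentres at the ring fusion.

Gas phase, electronic energies, barriers from the separated molecules; the geometries come from B3LYP-D3(BJ)/def2-SVP. 13.7 kcal/mol at B3LYP-D3(BJ)/def2-SVP, 20.2 kcal/mol at ωB97M-V/def2-TZVP: this step's barrier moves by +6.5 kcal/mol between the two. That move has a median of +6.7 kcal/mol in its class (3,831 steps computed alike) and runs from +4.2 kcal/mol to +8.0 kcal/mol in eight of ten: this step lies inside that span. A next step of this class computed alike: its barrier at B3LYP-D3(BJ)/def2-SVP plus the class's median, give or take 2.5 kcal/mol, is what to expect at ωB97M-V/def2-TZVP: it held in eight of ten or more of these steps. For this step too the sum came within the allowance: 20.4 kcal/mol, 0.2 kcal/mol from its barrier at ωB97M-V/def2-TZVP.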